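`C[c:3]1[n:6][n:7](-c2ccc(Cl)cc2)[c:1](=O)[o:8]1`

The bonds that have to break are C3-O8 and N7-C1, both in the ring of the reactant, in the reaction as drawn: `C[c:3]1[n:6][n:7](-c2ccc(Cl)cc2)[c:1](=O)[o:8]1>>C[C:3]#[N+:6][N-:7]c1ccc(Cl)cc1.O=[C:1]=[O:8]`. The step drawn here, read from left to right, is a loss of carbon dioxide from a 1,3,4-oxadiazol-2(3H)-one to a nitrile imine. The reactant is one neutral molecule built on a five-membered ring that runs C3, N6, N7, C1, O8 and back to C3. A methyl group stands on C3, a para-chlorophenyl group stands on N7, and C1 carries a carbonyl oxygen outside the ring. Breaking C3-O8 and N7-C1 cuts the ring in two places and divides it into a piece of three ring atoms and a piece of two. The three atoms C3, N6 and N7 make up the open chain of the nitrile imine, with its formal charges of plus on N6 and minus on N7. The two atoms C1 and O8 belong to carbon dioxide, where C1 bears O8 and the former carbonyl oxygen. The product side has no new bond between atoms that were unbonded in the reactant. C1-O8 rises to a double bond. C3-N6, a double bond in the ring as drawn, is a triple bond in the nitrile imine. Each reaction energy is taken between the separate, relaxed molecules of the two sides; electronic energies in the gas phase are used throughout; both levels are run on one set of geometries, from B3LYP-D3(BJ)/def2-SVP. From B3LYP-D3(BJ)/def2-SVP to B3LYP-D3(BJ)/def2-TZVP this step's reaction energy goes from 44.4 kcal/mol to 37.5 kcal/mol; that is a shift of -6.9 kcal/mol. Within the class, over 111 counted steps, the median shift is -7.5 kcal/mol, with eight of ten between -7.9 kcal/mol and -6.9 kcal/mol; this step, one of those counted, lies at the upper end of that span. For a further step in this class, take 7.5 kcal/mol off its reaction energy at B3LYP-D3(BJ)/def2-SVP to estimate the one at B3LYP-D3(BJ)/def2-TZVP, give or take 0.6 kcal/mol, as far as that span reaches from the median; such a margin covers the move from one level to the other and says nothing of the error left at the second. On this step: 44.4 kcal/mol less 7.5 kcal/mol gives 36.9 kcal/mol, where B3LYP-D3(BJ)/def2-TZVP gives 37.5 kcal/mol; the difference, 0.6 kcal/mol, is inside the margin.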